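`C/[N+:9]([O-:4])=[CH:3]/C1CC1.FC(F)C[C:5]#[CH:6]`

The ring in which the bonds change has five atoms, C3, N9, O4, C6 and C5, and they come from the two molecules in `C/[N+:9]([O-:4])=[CH:3]/C1CC1.FC(F)C[C:5]#[CH:6]>>C[N:9]1[O:4][CH:6]=[C:5](CC(F)F)[C@H:3]1C1CC1`. On one side stands a nitrone: N9 carries the formal positive charge and a methyl group, O4 carries the formal negative charge, and C3, double-bonded to N9, bears one hydrogen and a cyclopropyl ring. On the other side stands a terminal alkyne: C6 is the end carbon and has only a hydrogen as its substituent, while C5 bears a methylene group, which in turn carries a difluoromethyl group. The two fluorine atoms sit on that outer carbon, with the methylene between it and C5. Two bonds form, C3-C5 and O4-C6, as C3-N9 drops to a single bond and C5-C6 drops to a double bond. The product holds a new five-membered ring with nitrogen and oxygen bonded to each other. N9 and O4 now carry no formal charge, C3 is a stereocentre bearing C5 in place of its double bond to N9, and C6 bears O4 alongside its double bond to C5.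

39 reactions that we have computed ourselves make up a card (the numbers of one class's reactions, counted together) of this reaction's class: each is, as drawn, a 1,3-dipolar cycloaddition of a nitrone to an alkyne; they all pair a nitrone with a terminal alkyne; of each the card counts the path that bonds the substituted carbon of the alkyne to the carbon end of the dipole. The setting: electronic energy, ωB97M-V/def2-TZVP//B3LYP-D3(BJ)/def2-SVP, the gas phase; a barrier is measured from the separated molecules. The card's median barrier is 11.8 kcal/mol, and eight of ten of its barriers lie between 9.1 kcal/mol and 13.7 kcal/mol. The card's test on itself: each member is left out in turn and given the median of the others; the mean absolute error is 1.8 kcal/mol, and 62% of the estimates lie within two kcal/mol. For this reaction, left out of the count, the card says 11.6 kcal/mol. The calculation on this reaction itself puts the barrier at 13.1 kcal/mol. Against the card's middle eight tenths this barrier lies inside the span. At 1.5 kcal/mol too low, the estimate's miss is about as large as the card's mean error of 1.8 kcal/mol. At the saddle point, C3-C5: between 2.16 Å and 2.26 Å in eight of ten of the card's reactions, 2.22 Å by the card's estimate, 2.23 Å in the calculation; O4-C6: between 1.98 Å and 2.12 Å in eight of ten of the card's reactions, 2.08 Å by the card's estimate, 2.05 Å in the calculation.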